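`O=[C:9]1[CH:1]=[C:8](Cl)[C@H:6]1c1ccncc1>>O=[C:9]=[CH:1]/[C:8](Cl)=[CH:6]/c1ccncc1`

`O=[C:9]1[CH:1]=[C:8](Cl)[C@@H:6]1Oc1ccccc1>>O=[C:9]=[CH:1]/[C:8](Cl)=[CH:6]/Oc1ccccc1`

Taken from left to right as drawn, the one reaction is an electrocyclic ring opening of a cyclobutenone to a vinylketene and so is the other.

One group separates the two reactions: the substituent on C6, a pyridine ring in the 4-pyridyl member and a phenoxy group in the phenoxy member. In the 4-pyridyl member, C6 is bonded directly to the ring carbon opposite the ring nitrogen; in the phenoxy member, C6 is bonded to an oxygen atom, and that oxygen carries the phenyl ring. The left-hand side of each member is a four-membered ring made up of C9, C1, C8 and C6. C9 is the carbonyl carbon, C1 and C8 share the ring double bond, C8 bears the chlorine, and C6 bears one hydrogen and the varied group. The right-hand side of each member is an open chain running from the oxygen on C9 through C1 and C8 to C6. In both members, C9-C6 is lost, and with it the ring. C9-C1 rises to a double bond, and C9 becomes the central carbon of a ketene unit. C8-C6 rises to a double bond. C1-C8 drops to a single bond. On both sides the varied group stands on C6, an atom whose bonds change: on the left at one end of C9-C6, on the right at the end of the chain.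

For both members the reaction energy is taken between the reactant and the product, each at its lowest located minimum, right-hand side less left-hand side; only the kind of energy changes; level and medium stay B3LYP-D3(BJ)/def2-SVP and the gas phase; the structures of reactants and products were optimised once, at B3LYP-D3(BJ)/def2-SVP, and their harmonic frequencies come from that level too; lower means further towards the negative; at 1.0 kcal/mol or less apart, two reaction energies are too close to call; zero-point correction means adding, for each molecule, the energy that its harmonic vibrations keep at absolute zero. In electronic energy, -6.6 kcal/mol is computed as the reaction energy of the 4-pyridyl member, -3.6 kcal/mol as that of the phenoxy member: a difference of 3.0 kcal/mol, and the 4-pyridyl member lies lower. In the zero-point-corrected energy the 4-pyridyl member shows a reaction energy of -7.4 kcal/mol, the phenoxy member one of -4.9 kcal/mol, so that the 4-pyridyl member lies 2.5 kcal/mol lower. Run the phenoxy member's reaction forwards and the 4-pyridyl member's backwards, on paper: the energy of that exchange is the phenoxy member's reaction energy less the 4-pyridyl member's. The 4-pyridyl member's reaction energy shifts by -0.8 kcal/mol between electronic energy and the zero-point-corrected energy; the phenoxy member's shifts by -1.3 kcal/mol; that takes the difference from +3.0 kcal/mol to +2.5 kcal/mol: a change of 0.5 kcal/mol. For this class the count runs over 275 pairs, which draw on 256 reactions: a reaction energy shifts by 1.1 kcal/mol in the median, a difference by 0.2 kcal/mol (sizes only); eight in ten differences change by 0.4 kcal/mol at most; of 198 pairs with a lower member in electronic energy, that member is still the lower in the zero-point-corrected energy in 193, the other one in none, and the call is too close in 5; this pair was itself counted. For a pair of the class that was not counted, estimate the difference in the zero-point-corrected energy by the one in electronic energy; eight times out of ten the two lie within 0.4 kcal/mol; the lower member stays the lower in 193 of 198 pairs that can be ranked; the 0.2 kcal/mol of a difference compares with 1.1 kcal/mol for a reaction energy on its own: at least double; agreement between the two settings is counted; the accuracy of the harmonic treatment is a separate matter. For this pair the rule is off by 0.5 kcal/mol, a miss outside the 0.4 kcal/mol that covers eight pairs in ten; the 4-pyridyl member stays the lower member, in electronic energy and in the zero-point-corrected energy.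

How often such an estimate holds was counted on some computed cases of the class; for further cases it may hold less often.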